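Which groups sit on the reacting atoms in `[F:8][C:2][F:6].CC(C)(c1ccc(C(F)(F)F)cc1)[C:3]#[CH:5]>>CC(C)(c1ccc(C(F)(F)F)cc1)[C:3]1=[CH:5][C@@:2]1([F:8])[F:6]`? F8 and F6 are the two substituents on C2, the carbene carbon, and that carbon bears nothing else. C5 is the end carbon of the alkyne and bears one hydrogen. C3, the inner alkyne carbon, bears a quaternary carbon.

The step drawn here, read from left to right, is an addition of a singlet carbene to an alkyne (a cyclopropene forms).

What is each molecule? `[F:8][C:2][F:6]` is difluorocarbene, a neutral species of three atoms in which C2 is bonded to F8 and F6. `CC(C)(c1ccc(C(F)(F)F)cc1)[C:3]#[CH:5]` is a neutral terminal alkyne. Its quaternary carbon carries two methyl groups and a benzene ring, and this ring holds a trifluoromethyl group para to the quaternary carbon. The quaternary carbon stands between C3 and the benzene ring, so the ring is joined directly to neither alkyne carbon.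

Which bonds change? Two bonds form, C2-C5 and C2-C3, and each joins the carbene carbon to one alkyne carbon. C5-C3, a triple bond as drawn, drops to a double bond. No bond breaks, and no atom leaves either molecule.

What stays as drawn? The two methyl groups, the benzene ring and the trifluoromethyl group stand unchanged on both sides of the arrow, and the three fluorine atoms of that group carry no labels.

What is new in the product? `CC(C)(c1ccc(C(F)(F)F)cc1)[C:3]1=[CH:5][C@@:2]1([F:8])[F:6]` holds a three-membered ring of C2, C3 and C5. C2 now bears F8, F6 and the two ring carbons, C5 its hydrogen, and C3 the quaternary carbon.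

Electronic energies in the gas phase, barriers from the separated molecules; both levels on geometries from B3LYP-D3(BJ)/def2-SVP. Between B3LYP-D3(BJ)/def2-SVP and ωB97M-V/def2-TZVP this step's barrier moves by +7.3 kcal/mol: from 4.1 kcal/mol to 11.4 kcal/mol. That move has a median of +6.7 kcal/mol in its class (46 steps computed alike) and runs from +5.7 kcal/mol to +7.3 kcal/mol in eight of ten: this step lies at the upper edge of that span. Add the class's median to a barrier at B3LYP-D3(BJ)/def2-SVP: in eight of ten or more of these steps the sum lay within 1.0 kcal/mol of the barrier at ωB97M-V/def2-TZVP; on a next step of the class allow for as much. On this step itself 4.1 kcal/mol with the median added gives 10.8 kcal/mol, 0.6 kcal/mol from the 11.4 kcal/mol at ωB97M-V/def2-TZVP: within that allowance; without the median added the miss is 7.3 kcal/mol; this step is itself among the 46 steps counted.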